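The forecaster thought at once of an electrocyclic opening of a four-membered ring, with nitrogen atoms in place of two of the carbons. The structures as drawn invite that reading. In `[H]/N=C\[CH:1]1[CH:3]=[N:8][N:6]1C` the atoms C1, C3, N8 and N6 make up a ring of four; C1 carries an imine side chain and N6 a methyl group. In `[H]\N=C/[CH:1]=[CH:3]/[N:8]=[N:6]/C` the ring is gone and an open chain runs from the imine through a carbon-carbon double bond to an azo group. Along the way C1-N6 breaks, C3-C1 rises to a double bond, C3-N8 drops to a single bond and N8-N6 rises to a double bond.

The forecaster reasoned that a single bond between carbon and nitrogen would be weaker than one between two carbons. It reasoned that the lone pair on N6 could assist the developing azo bond as the ring twists open. The imine group on C1 was expected to conjugate with the emerging double bond and to stabilise whatever radical character might develop at C1. The methyl group, in the forecaster's view, would help the lone pair to take part. From these points the forecaster concluded that the barrier should lie below that of the all-carbon parent ring. For the geometry, the forecaster pictured the breaking bond as stretched past a normal single bond but not yet severed while the ring twists. On the position of the saddle point, the forecaster judged that a pericyclic opening of this type should have a central transition state.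

The geometry comes before the energies. The optimised reactant has a C1-N6 distance of 1.49 Å at the reactant end of the path, and the saddle point, where the reacting atoms form a ring of four, has a C1-N6 distance of 2.02 Å at the transition state. For this length, the forecast of 2.03 Å for C1-N6 was 0.01 Å too long, which counts as a hit.

How far the electrons have reorganised at that point is a matter of bond orders; by bond order is meant the Wiberg bond order in the IAO basis, by charge the IAO charge, at B3LYP-D3(BJ)/def2-SVP. The calculation finds C1-N6 with a bond order of 0.57 at the transition state, and alongside it C3-C1 with a bond order of 1.23. The remaining two ring bonds appear as C3-N8 with a bond order of 1.59 and N8-N6 with a bond order of 1.35. Expressed as progress, C1-N6 has made 45% of its change in bond order, and the path runs in one stage. Regarding the position of the saddle point along the path, the blind forecast that the transition state would be central holds: this is a central transition state.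

The charges on the two atoms of the breaking bond can be followed as well. C1 carries -0.07 e on C1 at the reactant end of the path and -0.12 e on C1 at the transition state. For N6 the corresponding values are -0.13 e on N6 at the reactant end of the path and -0.11 e on N6 at the transition state.

There remain the energies, for which a convention is needed: barriers are counted from the minimum at the reactant end of the path; unless something else is named they are given in electronic energy, in the gas phase, at ωB97M-V/def2-TZVP//B3LYP-D3(BJ)/def2-SVP. The opening of the ring comes with a reaction energy of -9.8 kcal/mol in electronic energy between the minima at the two ends of the path at ωB97M-V/def2-TZVP//B3LYP-D3(BJ)/def2-SVP in the gas phase. To reach the saddle point the molecule must pass a barrier of 29.1 kcal/mol in electronic energy above the minimum at the reactant end of the path at ωB97M-V/def2-TZVP//B3LYP-D3(BJ)/def2-SVP in the gas phase. The blind forecast of 24.0 kcal/mol for the barrier in electronic energy above the minimum at the reactant end of the path at ωB97M-V/def2-TZVP//B3LYP-D3(BJ)/def2-SVP in the gas phase was 5.1 kcal/mol too low.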